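`C/[N:1]=[N+:5](\C)[N-:9]C.C/[CH:4]=[CH:8]\C>>C[N:1]1[N:5](C)[N:9](C)[C@@H:8](C)[C@H:4]1C`

`C/[N:1]=[N+:5](\C)[N-:9]C(=O)C(F)(F)F.C/[CH:4]=[CH:8]\C>>C[N:1]1[N:5](C)[N:9](C(=O)C(F)(F)F)[C@@H:8](C)[C@H:4]1C`

One class holds both reactions shown: taken from left to right as drawn, either one is a 1,3-dipolar cycloaddition of an azimine to an alkene.

One group separates these two drawings: the substituent on N9, a methyl group in the methyl member and a trifluoroacetyl group in the trifluoroacetyl member. On the left-hand side of each reaction stand two separate molecules. One is the azimine, a chain of three nitrogens, N1, N5 and N9, with a methyl group on N1 and another on N5; N1 is double-bonded to N5, N5 carries the positive charge and N9 the negative one. The other is the alkene, with its double bond between C4 and C8 and one methyl group on each of those carbons. On the right-hand side of each reaction stands one molecule, a saturated five-membered ring made of N1, N5, N9, C8 and C4, with no formal charges. Reading the two sides against each other, the same bonds change in both members. Two bonds are new: N1-C4 forms and N9-C8 forms. N1-N5 drops to a single bond, and C4-C8 drops to a single bond. The changed group sits directly on one of the atoms whose bonds change. On the left-hand side it is attached to N9, the negatively charged end of the azimine. On the right-hand side it is attached to N9 in the ring, where N9 also has its new bond to C8. In the trifluoroacetyl member, the carbonyl carbon is the atom bonded to N9, and the three fluorines stand on the carbon next to it.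

A reaction energy is, for both members, the difference between the separate, relaxed molecules of the two sides, left-hand side subtracted from right-hand side; the structures of reactants and products were optimised once, in the gas phase, and both media use them; neither the kind of energy nor the level changes: each number is an electronic reaction energy at B3LYP-D3(BJ)/def2-SVP; a difference of 1.0 kcal/mol or less is too close to call; above that, the lower reaction energy is the more negative or less positive one. In the gas phase the methyl member shows a reaction energy of -31.0 kcal/mol, the trifluoroacetyl member one of -43.4 kcal/mol: a difference of 12.4 kcal/mol, and the trifluoroacetyl member lies lower. The methyl member has a reaction energy of -27.3 kcal/mol in a conductor-like polarizable continuum model of acetonitrile, the trifluoroacetyl member one of -37.5 kcal/mol: a difference of 10.2 kcal/mol, and the trifluoroacetyl member lies lower. On paper, the trifluoroacetyl member's reaction forwards and the methyl member's backwards add up to an exchange, whose energy is the trifluoroacetyl member's reaction energy less the methyl member's. The step from the gas phase to the conductor-like model of acetonitrile changes the reaction energy of the methyl member by +3.7 kcal/mol and that of the trifluoroacetyl member by +5.9 kcal/mol; the difference was -12.4 kcal/mol and becomes -10.2 kcal/mol: a change of 2.2 kcal/mol. From 214 reactions of this class 289 pairs were formed and counted: the median shift of a reaction energy is 6.1 kcal/mol in size, the median change of a difference 1.0 kcal/mol; eight in ten differences change by 1.7 kcal/mol or less; a lower member can be named in the gas phase in 224 pairs: in the conductor-like model of acetonitrile the same member is lower in 193, the other in 1, and the call is too close in 30; this pair was itself counted. Given a further pair from this class, the difference in the conductor-like model of acetonitrile can be put equal to the one in the gas phase, a rule that is off by 1.7 kcal/mol or less eight times out of ten; of the 224 ranked pairs the ranking survives in 193; for a single reaction energy the median shift is 6.1 kcal/mol, two times the difference's 1.0 kcal/mol or more; agreement between the two settings is counted; the accuracy of the continuum model is a separate matter. Carried over unchanged, this pair's difference would be off by 2.2 kcal/mol, outside the 1.7 kcal/mol allowed; the ranking is the same both times: the trifluoroacetyl member lies lower in the gas phase and in the conductor-like model of acetonitrile.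

How often such an estimate holds was counted on some computed cases of the class; for further cases it may hold less often.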